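`O=[S@:8]1[CH2:5][C:7](c2ccc(Cl)cc2)=[CH:3][CH2:6][O:4]1`

A chlorophenyl group sits on C7, an alkene carbon of the six-membered ring, next to the methylene carbon C5 that is bonded to S8. The other alkene carbon, C3, bears one hydrogen and stands next to the methylene carbon C6, which is bonded to the ring oxygen O4. S8 is bonded to O4 and carries a further oxygen outside the ring. The full step as drawn is `O=[S@:8]1[CH2:5][C:7](c2ccc(Cl)cc2)=[CH:3][CH2:6][O:4]1>>O=[S:8]=[O:4].Clc1ccc([C:7](=[CH2:5])[CH:3]=[CH2:6])cc1`. As drawn, from left to right, this step is a retro-hetero-Diels-Alder loss of sulfur dioxide from a sultine to a diene. In it, C5-S8 and C6-O4 break. On the product side C5-C7 and C3-C6 rise to double bonds, O4-S8 rises to a double bond, and C7-C3 drops to a single bond.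

The forecaster judged both breaking bonds to be fairly weak. It thought sulfur dioxide a very stable small molecule. It expected the diene to gain conjugation reaching into the chlorophenyl ring. It mistakenly thought that the aryl group on C7 should stabilise partial radical or cationic character at that carbon as C5-S8 lengthens; breaking that bond puts such character on C5 and C3, the ends of the allyl unit, and not on the middle carbon C7. The forecaster concluded that the saddle point would come early. For the overall energy, the forecaster reasoned that two single bonds would be traded for one pi bond and a second sulfur-oxygen pi bond. It expected the products to lie above the reactant in electronic energy because it assumed that adding sulfur dioxide to a diene released energy. Aryl conjugation in the diene should trim this slightly.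

The level is ωB97M-V/def2-TZVP//B3LYP-D3(BJ)/def2-SVP in the gas phase and the energies are given in electronic energy, unless something else is named; a barrier is counted from the reactant at its lowest located minimum. At the transition state the reacting atoms form a ring of six atoms, and the shape is exo. The calculation places this saddle point at a barrier of 25.4 kcal/mol in electronic energy above the reactant at its lowest located minimum at ωB97M-V/def2-TZVP//B3LYP-D3(BJ)/def2-SVP in the gas phase. The blind forecast of 22.0 kcal/mol for the barrier in electronic energy above the reactant at its lowest located minimum at ωB97M-V/def2-TZVP//B3LYP-D3(BJ)/def2-SVP in the gas phase came out 3.4 kcal/mol too low.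

Zero-point energy is the vibrational energy that a molecule keeps even in its lowest state. With this term included, the step has a barrier of 23.6 kcal/mol in electronic energy with zero-point energy above the reactant at its lowest located minimum at ωB97M-V/def2-TZVP//B3LYP-D3(BJ)/def2-SVP in the gas phase. Enthalpy comes next, with a barrier of 23.8 kcal/mol in enthalpy above the reactant at its lowest located minimum at ωB97M-V/def2-TZVP//B3LYP-D3(BJ)/def2-SVP in the gas phase. The free energy then brings a barrier of 23.4 kcal/mol in free energy (harmonic, 1 atm) above the reactant at its lowest located minimum at ωB97M-V/def2-TZVP//B3LYP-D3(BJ)/def2-SVP in the gas phase. The treatment of the low modes is the next choice, and it yields a barrier of 23.4 kcal/mol in free energy (low modes after Grimme, 1 atm) above the reactant at its lowest located minimum at ωB97M-V/def2-TZVP//B3LYP-D3(BJ)/def2-SVP in the gas phase. The standard state remains, and here the step has a barrier of 23.4 kcal/mol in free energy (harmonic, 1 M) above the reactant at its lowest located minimum at ωB97M-V/def2-TZVP//B3LYP-D3(BJ)/def2-SVP in the gas phase. With both choices made, the figure is a barrier of 23.4 kcal/mol in free energy (low modes after Grimme, 1 M) above the reactant at its lowest located minimum at ωB97M-V/def2-TZVP//B3LYP-D3(BJ)/def2-SVP in the gas phase.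

The step ends with a 3.8 kcal/mol reaction energy in electronic energy between the minima at the two ends of the path at ωB97M-V/def2-TZVP//B3LYP-D3(BJ)/def2-SVP in the gas phase. The same path carries a 6.8 kcal/mol reaction energy in electronic energy between the minima at the two ends of the path at B3LYP-D3(BJ)/def2-SVP in the gas phase. Its last figure is a 9.8 kcal/mol reaction energy in electronic energy between the separate, relaxed molecules of the two sides at ωB97M-V/def2-TZVP//B3LYP-D3(BJ)/def2-SVP in the gas phase. The blind forecast of 9.0 kcal/mol for the reaction energy in electronic energy between the separate, relaxed molecules of the two sides at ωB97M-V/def2-TZVP//B3LYP-D3(BJ)/def2-SVP in the gas phase came out 0.8 kcal/mol too low, which counts as a hit.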